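Bonds to make and break in `Clc1ccc([C:6]([O:2][CH2:9][C:4]#[CH:1])=[CH2:8])cc1>>Clc1ccc([C:6](=[O:2])[CH2:8][CH:1]=[C:4]=[CH2:9])cc1`: C8-C1 forms, O2-C9 breaks. The step drawn here, read from left to right, is a propargyl Claisen-type [3,3]-sigmatropic rearrangement to an allene.

Left-hand molecule: an enol ether. C6 carries three things: the para-chlorophenyl group, the oxygen O2, and a double bond to the methylene end C8. O2 links C6 to C9, a methylene carbon, and C9 is joined to C4. C4 carries a triple bond to C1, and C1 is the terminal alkyne carbon with one hydrogen. Read along the chain, the reacting atoms run C8, C6, O2, C9, C4, C1, and the two ends, C8 and C1, are unbonded in the reactant. The benzene ring, with its six carbons and its chlorine, stays on C6 as drawn, and every hydrogen stays on its carbon.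

At the saddle point these reacting atoms form a ring of six atoms.

Right-hand molecule, by what is new in it. The new carbon-carbon bond C8-C1 joins the old methylene end to the old alkyne terminus. O2 parts from C9 and is bonded to C6 alone: C6-O2 rises to a double bond, and C6 is now a ketone carbon bearing the aryl group, O2 and C8. C8-C6 drops to a single bond, and C8 is a methylene between the ketone carbon and C1. At the other end of the chain, C9-C4 rises to a double bond and C4-C1 drops to a double bond. C4 carries two double bonds, to C1 and to C9, as the central carbon of the allene. C9 is the allene's terminal methylene, and C1 bears its one hydrogen, C8 and the double bond to C4.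

In this class one molecule passes through the saddle point; level, geometries and harmonic frequencies: B3LYP-D3(BJ)/def2-SVP, gas phase; both barriers count from the reactant at its lowest located minimum. Added here is the change in zero-point energy, the energy that a molecule's vibrations keep even at absolute zero. A correction of -1.2 kcal/mol leads from 24.2 kcal/mol in electronic energy to 23.0 kcal/mol with zero-point energy. 177 reactions of the class are counted: their median correction is -1.8 kcal/mol, and four of five run from -2.0 kcal/mol to -1.1 kcal/mol. For a further reaction of the class: its electronic barrier less 1.8 kcal/mol, margin 0.7 kcal/mol: enough in at least four of five counted reactions. Here: 24.2 kcal/mol less 1.8 kcal/mol leaves 22.4 kcal/mol, against 23.0 kcal/mol computed: 0.6 kcal/mol apart, inside the margin.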